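Can you walk me along this reaction, from the two starting molecules to the ring: `C[C:6]#[N+:3][CH2-:5].C[C:9]#[C:1]c1c(F)c(F)c(F)c(F)c1F>>C[C:6]1=[N:3][CH2:5][C:9](C)=[C:1]1c1c(F)c(F)c(F)c(F)c1F`?

Gladly, and we begin at the reactant end, with the two partners just as they are drawn. One partner is `[CH2-:5][N+:3]#[C:6]C`. Read it from the methyl group: that group sits on C6, C6 is joined to N3 by a triple bond, and N3 is joined to C5, a methylene end. N3 bears the formal positive charge and C5 the formal negative one, and the molecule as a whole carries no net charge. The other partner is `C[C:9]#[C:1]c1c(F)c(F)c(F)c(F)c1F`. Here a methyl group sits on C9, a triple bond joins C9 to C1, and C1 bears a benzene ring with five fluorine atoms on it. As drawn, from left to right, this step is a 1,3-dipolar cycloaddition of a nitrile ylide to an alkyne.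

Now compare the two sides of the arrow. In the drawn product one methyl group stays on C6, the other stays on C9, and the fluorinated ring stays on C1. C5 is now a ring methylene between N3 and C9. The new bond C6-C1 forms, and the new bond C5-C9 forms. The drawing shows a double bond from C6 to N3 and another from C9 to C1. The ring of the product has five atoms, four carbons and one nitrogen, and the product as drawn carries no formal charges.

Two conventions come in here. The level is B3LYP-D3(BJ)/def2-SVP in the gas phase and the energies are given in electronic energy, unless something else is named; a barrier is counted from the complex of the two partners. By bond order is meant the Wiberg bond order in the IAO basis, by charge the IAO charge.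

Take the pairs C6 with C1 and C5 with C9, the atoms that the two new bonds will join. 2% into the stretch of the path in which the bonds change, the electronic energy at B3LYP-D3(BJ)/def2-SVP in the gas phase stands at 9.3 kcal/mol above the complex of the two partners; C6-C1 is 2.72 Å long (bond order 0.05), C5-C9 is 2.84 Å long (0.06).

Where does the transition state lie on this stretch? The transition state comes at 28% of the stretch of the path in which the bonds change. How high does it stand? The calculation gives a 12.3 kcal/mol barrier in electronic energy above the complex of the two partners at B3LYP-D3(BJ)/def2-SVP in the gas phase, set beside a 12.6 kcal/mol barrier in electronic energy above the complex of the two partners at ωB97M-V/def2-TZVP//B3LYP-D3(BJ)/def2-SVP in the gas phase. How far have the two forming bonds come there? The two forming bonds have made 18% of their change in bond order at the transition state, on average: by that measure (under 40% early, over 60% late) it is early; where it lies on the way, in per cent of the stretch, is another measure. The path has a single stage.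

Look again at C6-C1 and C5-C9, now beyond the transition state. 51% into the stretch of the path in which the bonds change, the electronic energy at B3LYP-D3(BJ)/def2-SVP in the gas phase stands at 3.2 kcal/mol above the complex of the two partners; C6-C1 is 2.28 Å long (bond order 0.42), C5-C9 is 2.09 Å long (0.56).

At 51% of that stretch the path is not yet at its end: the energy there lies 87.1 kcal/mol above the minimum at the product end of the path. The calculation finds a reaction energy in electronic energy between the minima at the two ends of the path at B3LYP-D3(BJ)/def2-SVP in the gas phase that comes to -83.9 kcal/mol. This step's reaction energy is better taken from ωB97M-V/def2-TZVP, which on the same geometries gives -91.3 kcal/mol.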